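Question: what does "the barrier" of the double hydrogen transfer from `[BH3-:3][NH3+:4]` to the ketone `C[C:1](=[O:8])CC(F)F` amount to, and which kinds of energy can it be quoted in?

Read the structures as drawn. The carbonyl carbon C1 carries a methyl group on one side and a methylene group on the other, and that methylene is joined to a carbon with two fluorine atoms. O8 is the carbonyl oxygen. In the other partner, boron B3 has a formal negative charge and bears H3, while nitrogen N4 has a formal positive charge and bears H4. In this step H3-C1 forms and B3-H3 breaks. Likewise H4-O8 forms and H4-N4 breaks. The products are `BN` and the alcohol `C[C@@H:1]([OH:8])CC(F)F`, in which C1 is a new stereocentre.

The forecaster reasoned that the readiness of C1 to accept a hydride would govern the barrier. It reasoned that the fluorinated carbon would pull on C1 through the intervening methylene only, and that this should help somewhat relative to a plain dialkyl ketone. The forecaster thought that the groups around C1 would cost something in a compact cyclic arrangement. For the reaction energy the forecaster argued that turning the carbonyl group into a carbinol should release energy, and that the change at boron and nitrogen should add a further release.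

Now the convention: the level is ωB97M-V/def2-TZVP//B3LYP-D3(BJ)/def2-SVP in the gas phase and the energies are given in electronic energy, unless something else is named; a barrier is counted from the separated molecules. For the saddle point the calculation finds a barrier in electronic energy above the separated molecules at ωB97M-V/def2-TZVP//B3LYP-D3(BJ)/def2-SVP in the gas phase that comes to 4.4 kcal/mol. On the height of this climb, the blind forecast of 24.0 kcal/mol for the barrier in electronic energy above the separated molecules at ωB97M-V/def2-TZVP//B3LYP-D3(BJ)/def2-SVP in the gas phase came out 19.6 kcal/mol too high. The two sides of the step are separated by a reaction energy in electronic energy between the separate, relaxed molecules of the two sides at ωB97M-V/def2-TZVP//B3LYP-D3(BJ)/def2-SVP in the gas phase that comes to -21.8 kcal/mol. The blind forecast of -24.0 kcal/mol for the reaction energy in electronic energy between the separate, relaxed molecules of the two sides at ωB97M-V/def2-TZVP//B3LYP-D3(BJ)/def2-SVP in the gas phase came out 2.2 kcal/mol too low.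

The same saddle point can be quoted in other kinds of energy. As to vibrations at rest, going from electronic energy to electronic energy with zero-point energy at B3LYP-D3(BJ)/def2-SVP in the gas phase moves the barrier, counted from the separated molecules, by 0.2 kcal/mol, which counts as about the same. With thermal terms, going from electronic energy to enthalpy at B3LYP-D3(BJ)/def2-SVP in the gas phase lowers the barrier, counted from the separated molecules, by 1.2 kcal/mol. The free energy of activation is the free-energy difference between the saddle point and the starting molecules, which combines the enthalpy with the entropy term at a given temperature and standard state. The next variant is a barrier in free energy (harmonic, 1 atm) above the separated molecules at ωB97M-V/def2-TZVP//B3LYP-D3(BJ)/def2-SVP in the gas phase that comes to 17.3 kcal/mol. Treating the low modes differently yields a barrier in free energy (low modes after Grimme, 1 atm) above the separated molecules at ωB97M-V/def2-TZVP//B3LYP-D3(BJ)/def2-SVP in the gas phase that comes to 17.0 kcal/mol. Changing the standard state of the harmonic value leaves a barrier in free energy (harmonic, 1 M) above the separated molecules at ωB97M-V/def2-TZVP//B3LYP-D3(BJ)/def2-SVP in the gas phase that comes to 15.4 kcal/mol.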